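`CC(=O)[N-:9][N+:7](C)=[CH2:8].C[C:4](C#N)=[CH2:1]`

Two bonds have to be made: C8-C4 forms and N9-C1 forms. Nothing is broken outright. C8-N7, drawn double in `CC(=O)[N-:9][N+:7](C)=[CH2:8]`, drops to a single bond, and C4-C1, drawn double in `C[C:4](C#N)=[CH2:1]`, drops to a single bond.

What comes out of this? C8, N7 and N9 of one molecule are joined through C4 and C1 of the other, so a ring closes. The product `CC(=O)[N:9]1[N:7](C)[CH2:8][C@@:4](C)(C#N)[CH2:1]1` holds a five-membered ring, with the acetyl group on N9, a methyl group on N7, and both a methyl group and a cyano group on C4. The formal charges on N7 and N9 are gone in the drawn product. The saddle point located for this step has the exo shape.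

How high is the saddle point, and against what is the height counted? A convention has to be fixed to begin with: the level is ωB97M-V/def2-TZVP//B3LYP-D3(BJ)/def2-SVP in the gas phase and the energies are given in electronic energy, unless something else is named; a barrier is counted from the separated molecules.

Under that convention the calculation finds a barrier of 10.7 kcal/mol in electronic energy above the separated molecules at ωB97M-V/def2-TZVP//B3LYP-D3(BJ)/def2-SVP in the gas phase.

What do other levels of theory make of the very same geometries? Side by side, keeping the structures of the saddle point and of the minima on both sides as B3LYP-D3(BJ)/def2-SVP gave them, the barrier in electronic energy above the separated molecules in the gas phase is 5.2 kcal/mol at B3LYP-D3(BJ)/def2-SVP, 9.4 kcal/mol at B3LYP-D3(BJ)/def2-TZVP, 10.7 kcal/mol at M06-2X/def2-TZVP and 10.7 kcal/mol at ωB97M-V/def2-TZVP.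

How does each of the other levels stand against the one that produced the geometries? For the same functional with another basis set, set against B3LYP-D3(BJ)/def2-SVP, B3LYP-D3(BJ)/def2-TZVP//B3LYP-D3(BJ)/def2-SVP raises the barrier, counted from the separated molecules, by 4.2 kcal/mol, both in electronic energy in the gas phase.

And with another functional? Here, set against B3LYP-D3(BJ)/def2-SVP, M06-2X/def2-TZVP//B3LYP-D3(BJ)/def2-SVP raises the barrier, counted from the separated molecules, by 5.5 kcal/mol, both in electronic energy in the gas phase.

What remains is the medium around the molecules. What does a continuum of toluene do to the height? In the computed energies, going from the gas phase to a conductor-like polarizable continuum model of toluene at B3LYP-D3(BJ)/def2-SVP, in electronic energy, moves the barrier, counted from the separated molecules, by 0.4 kcal/mol, which counts as about the same.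

And a continuum of acetonitrile? For this medium, going from the gas phase to a conductor-like polarizable continuum model of acetonitrile at B3LYP-D3(BJ)/def2-SVP, in electronic energy, moves the barrier, counted from the separated molecules, by 0.7 kcal/mol, which counts as about the same.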